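Start with the drawing: `N#CC/C=[C:5]1/[CH2:7][C:9](=O)[O:8]1>>N#CCC=[C:5]=[O:8].O=[C:9]=[CH2:7]`. The four-membered ring holds C5, C7, C9 and O8. C5 carries the exocyclic double bond, and the other carbon of that bond bears a methylene with the cyano group on it. C7 is a ring methylene between C5 and C9. C9 is the carbonyl carbon of the lactone, and O8 links it back to C5. Two ring bonds must break, C7-C5 and C9-O8. C7-C9 rises to a double bond, and O8-C5 rises to a double bond. That leaves two molecules: `N#CCC=[C:5]=[O:8]`, which keeps C5 and O8, and `[CH2:7]=[C:9]=O`, which keeps C7 and C9.

As drawn, from left to right, this step is a [2+2] cycloreversion of a 4-alkylidene beta-lactone to two ketenes.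

The forecaster pictured the reactant as a mixed dimer of two ketenes. It reasoned that opening the four-membered ring would help the step. It also argued that losing two sigma bonds for two new pi bonds was a poor trade. The forecaster thought of ketenes as energy-rich species. The products should therefore lie clearly above the reactant. The forecaster pictured the saddle point as two almost finished ketenes held in a stretched four-centre arrangement. The barrier should then stand well above the product level.

Now for real energies, and first the convention: the level is ωB97M-V/def2-TZVP//B3LYP-D3(BJ)/def2-SVP in the gas phase and the energies are given in electronic energy, unless something else is named; a barrier is counted from the reactant at its lowest located minimum. The calculation gives the step a barrier of 46.5 kcal/mol in electronic energy above the reactant at its lowest located minimum at ωB97M-V/def2-TZVP//B3LYP-D3(BJ)/def2-SVP in the gas phase. The blind forecast of 50.0 kcal/mol for the barrier in electronic energy above the reactant at its lowest located minimum at ωB97M-V/def2-TZVP//B3LYP-D3(BJ)/def2-SVP in the gas phase lies 3.5 kcal/mol over the calculated value.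

Next, the other kinds of energy for the same saddle point. Zero-point energy is the vibrational energy a molecule keeps even at absolute zero. With that term included, the step has a barrier of 43.8 kcal/mol in electronic energy with zero-point energy above the reactant at its lowest located minimum at ωB97M-V/def2-TZVP//B3LYP-D3(BJ)/def2-SVP in the gas phase. Enthalpy brings a barrier of 44.1 kcal/mol in enthalpy above the reactant at its lowest located minimum at ωB97M-V/def2-TZVP//B3LYP-D3(BJ)/def2-SVP in the gas phase. For free energy, the harmonic treatment gives a barrier of 43.3 kcal/mol in free energy (harmonic, 1 atm) above the reactant at its lowest located minimum at ωB97M-V/def2-TZVP//B3LYP-D3(BJ)/def2-SVP in the gas phase. Switching the standard state yields a barrier of 43.3 kcal/mol in free energy (harmonic, 1 M) above the reactant at its lowest located minimum at ωB97M-V/def2-TZVP//B3LYP-D3(BJ)/def2-SVP in the gas phase. Treating the low modes after Grimme yields a barrier of 43.5 kcal/mol in free energy (low modes after Grimme, 1 atm) above the reactant at its lowest located minimum at ωB97M-V/def2-TZVP//B3LYP-D3(BJ)/def2-SVP in the gas phase. The last entry for the barrier is a barrier of 43.5 kcal/mol in free energy (low modes after Grimme, 1 M) above the reactant at its lowest located minimum at ωB97M-V/def2-TZVP//B3LYP-D3(BJ)/def2-SVP in the gas phase.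

Now to where the step leads. The path closes with a reaction energy in electronic energy between the minima at the two ends of the path at ωB97M-V/def2-TZVP//B3LYP-D3(BJ)/def2-SVP in the gas phase that comes to 27.5 kcal/mol. A second figure is a reaction energy in electronic energy between the minima at the two ends of the path at B3LYP-D3(BJ)/def2-SVP in the gas phase that comes to 26.9 kcal/mol. A third is a reaction energy in electronic energy between the separate, relaxed molecules of the two sides at ωB97M-V/def2-TZVP//B3LYP-D3(BJ)/def2-SVP in the gas phase that comes to 29.7 kcal/mol. The blind forecast of 22.0 kcal/mol for the reaction energy in electronic energy between the separate, relaxed molecules of the two sides at ωB97M-V/def2-TZVP//B3LYP-D3(BJ)/def2-SVP in the gas phase lies 7.7 kcal/mol under the calculated value.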